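How high is the barrier of this step, and how far apart are the two reacting carbons at the saddle point?

The forecaster looked at `c1c(/C=C/C(OC[C@@H](O)c2cc[cH:3][cH:1][c:7]2OC)=O)cccc1.[CH3:9]>>C([C@@H](O)C1[C:7](OC)[C@H:1]([CH:3]=CC=1)[CH3:9])OC(/C=C/c1ccccc1)=O` and it thought of a methyl radical adding to a ring carbon. What happens here is an attack of a small carbon radical at a ring carbon of a six-membered aromatic ring. As drawn, C7 carries the methoxy group and C1 is the ring carbon next to it. C1-C9 forms, while C7-C1 and C1-C3 each drop to a single bond.

Let us go through the forecaster's reasoning patiently, one thought at a time. The forecaster reasoned that the attack should cost the ring its special stabilization. It expected much of that cost to come back through a radical delocalized over the ring. It thought the oxygen lone pair of the methoxy group could give the developing radical modest stabilization. The methyl radical was thought to be nearly neutral in polarity, so the donor group should change the barrier only slightly. The forecaster judged that the alcohol side chain should have little electronic effect. It expected an electronic barrier slightly below that of methyl addition to a simple benzene ring. The forecaster reasoned that joining two separate species into one should add a further cost in free energy. It concluded that these two parts should give the free-energy barrier. It pictured a fairly early transition state, and it reasoned that the forming bond should be long.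

Let us turn to the calculation: gas-phase free energy (298 K and 1 atm, low modes treated after Grimme) is meant, measured from the isolated molecules. The neural network potential OrbMol v2 yielded the energies and coordinates. For this step the calculation yields a barrier that comes to 21.2 kcal/mol. The blind forecast of 18.0 kcal/mol for the barrier proved 3.2 kcal/mol too low. The step also comes with a -0.5 kcal/mol reaction energy between the separated, relaxed molecules of the two sides. The path was followed from a single starting conformer.

Now look at the geometry, beginning with the ring. Two ring bonds meet at C1. The computed structures have C7-C1 of length 1.39 Å at the path's start and C1-C3 measuring 1.39 Å at the reactant end of the path. Next stand C7-C1 measuring 1.42 Å in the transition structure and C1-C3 measuring 1.42 Å at the transition state. Then come C7-C1 measuring 1.50 Å at the product end of the path and C1-C3 measuring 1.50 Å at the product end.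

The new bond comes next, with C1-C9 of length 1.55 Å in the path's last minimum. The optimised structure of the saddle point has C1-C9 at 2.16 Å in the transition structure. The guess of 2.27 Å for C1-C9 proved 0.11 Å too long. The potential approximates ωB97M-V/def2-TZVPD. To match DFT on similar steps, the energy of the separated reactants was raised by four tenths of a kcal/mol.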